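`[CH:1]#[N+:6][CH2-:9].C1CO[CH:3]=[CH:7]C1>>C1CO[C@@H:3]2[CH:1]=[N:6][CH2:9][C@@H:7]2C1`

`CC[C:1]#[N+:6][CH2-:9].C1CO[CH:3]=[CH:7]C1>>CC[C:1]1=[N:6][CH2:9][C@H:7]2CCCO[C@@H:3]12`

As drawn, from left to right, either reaction is a 1,3-dipolar cycloaddition of a nitrile ylide to an alkene.

The hydrogen member and the ethyl member share one alkene and one ylide framework. The alkene is a six-membered ring of five carbon atoms and one oxygen atom. Its double bond joins C3, which is bonded to the ring oxygen, to C7, which is bonded to a ring methylene group. The nitrile ylide in each member is a chain of three atoms: C1 is triply bonded to N6, which carries a formal positive charge, and N6 is singly bonded to C9, a methylene carbon with a formal negative charge. In both members C1-C3 forms, C9-C7 forms, C1-N6 drops to a double bond, and C3-C7 drops to a single bond. Neither reaction has a bond marked as breaking. The one group changed stands on C1: a hydrogen atom in the hydrogen member, an ethyl group in the ethyl member. It therefore sits directly on an atom that gains a bond. Each product has two fused rings. The new ring has five members, four carbon atoms and one nitrogen atom, and it contains a carbon-nitrogen double bond. It shares one edge with the oxygen ring of the former alkene.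

The kind of energy and the medium stay the same throughout: electronic energy, in the gas phase; the geometries come from B3LYP-D3(BJ)/def2-SVP for both levels; a gap is called only where it is larger than 1.0 kcal/mol; both members' barriers are counted from the separated molecules.

At B3LYP-D3(BJ)/def2-SVP one finds a barrier of 10.6 kcal/mol for the hydrogen member and of 8.5 kcal/mol for the ethyl member; between the two lies a gap of 2.1 kcal/mol, the ethyl member being the lower.

At ωB97M-V/def2-TZVP the calculation gives 13.5 kcal/mol for the hydrogen member and 12.0 kcal/mol for the ethyl member; the ethyl member's is the lower by 1.5 kcal/mol.

The barriers move by +2.9 kcal/mol for the hydrogen member and by +3.5 kcal/mol for the ethyl member between B3LYP-D3(BJ)/def2-SVP and ωB97M-V/def2-TZVP: the gap (the ethyl member's barrier less the hydrogen member's) goes from -2.1 kcal/mol to -1.5 kcal/mol and so moves by 0.6 kcal/mol.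

Across 128 counted pairs of 130 reactions in this class, the sizes of the moves have these medians: 2.9 kcal/mol for a barrier, 0.2 kcal/mol for a gap; for eight of ten gaps the move is 0.6 kcal/mol or less; of the 94 pairs whose gap is called at B3LYP-D3(BJ)/def2-SVP, the order at ωB97M-V/def2-TZVP is the same in 93, the reverse in none and too close to call in 1; this pair is one of those counted.

When a further pair of the class is taken up, carry the gap over from B3LYP-D3(BJ)/def2-SVP to ωB97M-V/def2-TZVP unchanged and allow 0.6 kcal/mol, which covers eight cases of ten; against a gap's 0.2 kcal/mol, a barrier's own median move is 2.9 kcal/mol: twice as much or more; these numbers are on the change of level alone, not on how true either level is.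

Worked on this pair: a move of 0.6 kcal/mol, within the allowance of 0.6 kcal/mol; the pair's order holds: the ethyl member has the lower barrier at B3LYP-D3(BJ)/def2-SVP and at ωB97M-V/def2-TZVP.

How often such an estimate holds was counted on some computed cases of the class; for further cases it may hold less often.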